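I start with what is drawn. The reactant is `CC(C)NC=O`, with labels `C[CH:6]([NH:3]C=O)[CH3:2]`. C6 is the central carbon of the isopropyl group. It carries the hydrogen H6, the methyl carbon C2, a second methyl group, and the nitrogen N3. N3 bears its own hydrogen and a formyl group.

Now the products. One is methane, `[CH4:2]`. The other is `C[C-:6]=[NH+:3]C=O`, drawn with a negative formal charge on C6 and a positive one on N3. I read off the bond changes. C2-C6 breaks. C6-H6 breaks. C2-H6 forms. C6, H6 and C2 make a ring of three atoms at the transition state, and N3 stands outside that ring. The whole step is `C[CH:6]([NH:3]C=O)[CH3:2]>>C[C-:6]=[NH+:3]C=O.[CH4:2]`.

What would one expect from these drawings alone? The forecaster reasoned that two sigma bonds must go while the hydrogen crosses a narrow angle. It reasoned that the charge-separated fragment should lie high in energy. The barrier was therefore expected to be very high. The forecaster argued that a product of such high energy should place the transition state close to itself, so it expected a late one. The forecaster thought the carbon-carbon bond the weaker and more polarisable of the two that go. It reasoned that the nitrogen lone pair could begin to donate into C6 as that bond stretches. The heavy atoms should therefore separate ahead of the hydrogen's departure from C6. The hydrogen transfer would then finish the step in a distinct second phase, so two stages through a single saddle were expected.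

Now I walk the path. I fix my conventions before any number: the level is B3LYP-D3(BJ)/def2-SVP in the gas phase and the energies are given in electronic energy, unless something else is named; a barrier is counted from the minimum at the reactant end of the path. For the bonds, bond orders are Wiberg bond orders in the IAO basis and charges are IAO charges.

I look near the start of the stretch. Where do the methyl carbon and the hydrogen stand there? In the calculation, 5% into the stretch of the path in which the bonds change, the electronic energy at B3LYP-D3(BJ)/def2-SVP in the gas phase stands at 51.1 kcal/mol above the minimum at the reactant end of the path; C2-H6 is 2.16 Å long (bond order 0.00), C6-H6 is 1.09 Å long (0.93), C2-C6 is 2.15 Å long (0.83).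

Next I want the top. How high is it? The climb along this path comes out as a barrier of 84.6 kcal/mol in electronic energy above the minimum at the reactant end of the path at B3LYP-D3(BJ)/def2-SVP in the gas phase. A second level on the same geometry yields a barrier of 89.1 kcal/mol in electronic energy above the minimum at the reactant end of the path at ωB97M-V/def2-TZVP//B3LYP-D3(BJ)/def2-SVP in the gas phase. On the height, the blind forecast of 88.0 kcal/mol for the barrier in electronic energy above the minimum at the reactant end of the path at B3LYP-D3(BJ)/def2-SVP in the gas phase was 3.4 kcal/mol too high.

Where on the stretch does that top sit? I find that the transition state comes at 39% of the stretch of the path in which the bonds change. As to its position, the blind forecast that the transition state would be late does not hold: judged by how far the bond changes have come, the transition state is central.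

Now the sequence of the three bonds. I take them one at a time. The computed bond orders say that C2-C6 reaches half of its change at 39% of the stretch of the path in which the bonds change. For the hydrogen's old bond, C6-H6 reaches half of its change at 44% of that stretch. For its new bond, C2-H6 reaches half of its change at 44% of that stretch. The blind forecast that C2-C6 would change before C6-H6 along the path stays open: the calculation does not settle it.

I move on past the top. What do I look at next? The hydrogen's distance to each carbon, and the gap between C2 and C6. On the product side, 76% into the stretch of the path in which the bonds change, the electronic energy at B3LYP-D3(BJ)/def2-SVP in the gas phase stands at 74.2 kcal/mol above the minimum at the reactant end of the path; C2-H6 is 1.12 Å long (bond order 0.83), C6-H6 is 1.71 Å long (0.13), C2-C6 is 2.58 Å long (0.12).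

One question is left, the number of phases in the path. Concerning its shape, the blind forecast that the path would run in two stages does not hold: along the path the bonds change in one stage.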